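Student: How close can someone come to the barrier and the saddle-point geometry of this carbamoyl shift by looking at the structures alone?

The forecaster could see the drawn reactant `C[C-:9]=[O+:8][C:1](N)=O`, the drawn product `C[C:9](=[O:8])[C:1](N)=O` and the list of bonds that change. It saw no length, no bond order, no charge and no energy. Read the drawings yourself for a moment. In the reactant O8 bears a formal positive charge and sits between C9 and C1; C9 bears a formal negative charge and a methyl group; C1 is the carbonyl carbon of the amide group. In the product C9 is bonded directly to C1, and O8 is bonded to C9 alone. Between the two drawings O8-C1 breaks and C9-C1 forms, and the three reacting atoms C9, O8 and C1 make a ring of three atoms at the transition state.

Now the reasoning. The forecaster pictured the reactant as a singlet carbene at C9, steadied by the lone pair of the neighbouring oxygen. It reasoned that the filled orbital on C9 could reach the carbonyl carbon of the carbamoyl group. The forecaster argued that such a species should lie high above a closed-shell carbonyl compound, so it expected a large release of energy. From that release it inferred that the transition state would be early. On the geometry it expected the new carbon-carbon contact to be still long, and it expected the carbon-oxygen bond to be stretched only a little beyond an ester-like length. For the height, the forecaster thought that the amide nitrogen would weaken the carbonyl carbon as an electrophile. It reasoned that the tight three-membered arrangement would add a further cost. The forecaster judged that the reactivity of the carbene should outweigh these costs in part.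

Bond orders (Wiberg, IAO basis) and IAO charges are ours, at B3LYP-D3(BJ)/def2-SVP on the geometries of the data set of Grambow, Pattanaik and Green, as is any energy named at that level. The saddle point and the energies at ωB97X-D3/def2-TZVP are that set's own: electronic energies with zero-point energy in the gas phase, each side as the set optimised it. The set checked that the motion of the imaginary mode fits the bonds that change, and it reports no path followed down from the saddle point. In the set the step runs the other way round, from the side told here as the product; the barrier at the set's level is counted from the set's own energies of the saddle point and of the side told here as the reactant.

We begin with the breaking bond. The optimised structures have O8-C1 at 1.44 Å in the reactant and O8-C1 at 1.54 Å at the transition state. On that distance, the forecast of 1.55 Å for O8-C1 was 0.01 Å too long, which counts as a hit. Next comes the forming bond, which the saddle point shows as C9-C1 at 1.78 Å, set beside C9-C1 at 1.55 Å in the product. The blind forecast of 1.90 Å for C9-C1 at the transition state was 0.12 Å too long, which counts as a hit.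

Lengths are one measure, bond orders another. The saddle point has O8-C1 with a bond order of 0.60 and C9-C1 with a bond order of 0.46. Expressed as shares of each bond's change, O8-C1 stands at 31% of its change in bond order, and C9-C1 stands at 51% of its change in bond order. For the pair, the two forming and breaking bonds have made 41% of their change in bond order on average. As to where the saddle point stands between the two sides, the blind forecast that the transition state would be early does not hold: this is a central transition state.

Now the energies. The calculation finds a -53.3 kcal/mol reaction energy. The way back meets a reverse barrier of 77.3 kcal/mol above the product. In the forward direction the step has a barrier above the reactant that comes to 24.0 kcal/mol. Regarding this height, the blind forecast of 18.0 kcal/mol for the barrier was 6.0 kcal/mol too low.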